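In `C[C:8]#[C:4]C` each of the two alkyne carbons, C4 and C8, carries one methyl group, and in `C[Si](C)(C)C[S:3][OH:1]` S3 bears O1, with H1 on it, and a methylene group that is bound to a trimethylsilyl group. The reaction as drawn is `C[C:8]#[C:4]C.C[Si](C)(C)C[S:3][OH:1]>>C[Si](C)(C)C[S@:3](/[C:4](C)=[CH:8]/C)=[O:1]`. Comparing the two sides, C4-S3 and C8-H1 are new bonds, O1-H1 is lost, S3-O1 goes from single to double, and C8-C4 is drawn triple in the alkyne and double in the product. As drawn, from left to right, this step is a syn addition of a sulfenic acid to an alkyne over five centres, giving the vinyl sulfoxide.

How high is the saddle point of this step, and what does that height become when the kind of energy or the method changes? Unless something else is named, an energy here is an electronic energy at ωB97M-V/def2-TZVP on geometries from B3LYP-D3(BJ)/def2-SVP in the gas phase, and a barrier is counted from the separated molecules. On this basis, the step has a barrier in electronic energy above the separated molecules at ωB97M-V/def2-TZVP//B3LYP-D3(BJ)/def2-SVP in the gas phase that comes to 15.7 kcal/mol.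

What does vibration add to that bare electronic figure? Zero-point energy is the vibrational energy that a molecule retains even in its vibrational ground state. Counting it, the calculation assigns the step a barrier in electronic energy with zero-point energy above the separated molecules at ωB97M-V/def2-TZVP//B3LYP-D3(BJ)/def2-SVP in the gas phase that comes to 14.5 kcal/mol. For the method that produced the geometries, at B3LYP-D3(BJ)/def2-SVP in the gas phase, electronic energy with zero-point energy in place of electronic energy lowers the barrier, counted from the separated molecules, by 1.2 kcal/mol. Enthalpy is the next kind of energy, and here the step has a barrier in enthalpy above the separated molecules at ωB97M-V/def2-TZVP//B3LYP-D3(BJ)/def2-SVP in the gas phase that comes to 13.7 kcal/mol. The corresponding comparison is that at B3LYP-D3(BJ)/def2-SVP in the gas phase, enthalpy in place of electronic energy lowers the barrier, counted from the separated molecules, by 2.0 kcal/mol. Free energy comes next, with a barrier in free energy (harmonic, 1 atm) above the separated molecules at ωB97M-V/def2-TZVP//B3LYP-D3(BJ)/def2-SVP in the gas phase that comes to 26.8 kcal/mol. Its counterpart on the geometries' own method is that at B3LYP-D3(BJ)/def2-SVP in the gas phase, free energy (harmonic, 1 atm) in place of electronic energy raises the barrier, counted from the separated molecules, by 11.1 kcal/mol. What happens when the low modes receive their own treatment? The answer is a barrier in free energy (low modes after Grimme, 1 atm) above the separated molecules at ωB97M-V/def2-TZVP//B3LYP-D3(BJ)/def2-SVP in the gas phase that comes to 26.9 kcal/mol. And with the other standard state? The harmonic treatment then has a barrier in free energy (harmonic, 1 M) above the separated molecules at ωB97M-V/def2-TZVP//B3LYP-D3(BJ)/def2-SVP in the gas phase that comes to 24.9 kcal/mol. The Grimme treatment has a barrier in free energy (low modes after Grimme, 1 M) above the separated molecules at ωB97M-V/def2-TZVP//B3LYP-D3(BJ)/def2-SVP in the gas phase that comes to 25.0 kcal/mol.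

What remains is the method itself, with the atoms held at the same positions. Side by side, one set of structures, the saddle point and the minima on both sides as optimised at B3LYP-D3(BJ)/def2-SVP, gives a barrier in electronic energy above the separated molecules in the gas phase of 9.3 kcal/mol at B3LYP-D3(BJ)/def2-SVP, 7.3 kcal/mol at PBE0-D3(BJ)/def2-SVP, 8.4 kcal/mol at PBE0-D3(BJ)/def2-TZVP, 17.8 kcal/mol at ωB97X-D/6-311+G(d,p) and 15.7 kcal/mol at ωB97M-V/def2-TZVP. Each method can also be paired with the one that produced the geometries. In one pairing, in electronic energy in the gas phase, the change from B3LYP-D3(BJ)/def2-SVP to PBE0-D3(BJ)/def2-SVP//B3LYP-D3(BJ)/def2-SVP lowers the barrier, counted from the separated molecules, by 2.0 kcal/mol. In a second, in electronic energy in the gas phase, the change from B3LYP-D3(BJ)/def2-SVP to PBE0-D3(BJ)/def2-TZVP//B3LYP-D3(BJ)/def2-SVP moves the barrier, counted from the separated molecules, by 0.9 kcal/mol, which counts as about the same. In a third, in electronic energy in the gas phase, the change from B3LYP-D3(BJ)/def2-SVP to ωB97X-D/6-311+G(d,p)//B3LYP-D3(BJ)/def2-SVP raises the barrier, counted from the separated molecules, by 8.5 kcal/mol.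

Beyond the saddle point lies the vinyl sulfoxide. The path has a reaction energy of -14.6 kcal/mol in electronic energy between the minima at the two ends of the path at B3LYP-D3(BJ)/def2-SVP in the gas phase. The same path has a reaction energy of -21.3 kcal/mol in electronic energy between the minima at the two ends of the path at ωB97M-V/def2-TZVP//B3LYP-D3(BJ)/def2-SVP in the gas phase.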